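Notes to self on the ethyl shift, starting at the reactant end with all bonds as drawn. The reactant is `C[CH2:1][N:3](/[N:9]=[NH+]/O)[CH2-:2]`. N3 carries three things: the ethyl group through its methylene carbon C1, the carbanionic methylene C2, and the nitrogen N9, which continues into the protonated nitrogen bearing the hydroxyl group. So the formal charges are a minus on C2 and a plus on that outer nitrogen. The product is `C[CH2:1][CH2:2]/[N:3]=[N:9]/NO`, a neutral chain in which C1 is attached to C2, and the formal charges are gone.

Reading the two drawings against each other: C1-N3 breaks and C2-C1 forms. The ethyl group moves from the nitrogen to the neighbouring carbon. C1, C2 and N3 are the three atoms that make up the ring at the transition state. N9-N3 lies outside that ring; it is drawn single in the reactant and double in the product, so N9-N3 rises to a double bond, while the double bond between N9 and the outer nitrogen drops to a single bond.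

Questions I want answered while walking the path. Where in the stretch of bond change does the transition state lie? Do the two bonds of the migrating carbon change together or one after the other? How high is the top? And how does the molecule stand near the product end?

Conventions, so I do not have to hunt for them again: charges are IAO charges and bond orders are Wiberg bond orders in the IAO basis. And for energies: unless something else is named, an energy here is an electronic energy at B3LYP-D3(BJ)/def2-SVP in the gas phase, and a barrier is counted from the minimum at the reactant end of the path.

Location of the top: the transition state comes at 46% of the stretch of the path in which the bonds change. By the overall progress of the bonds, judged by how far the bond changes have come, the transition state is central.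

Now look at C1 near the top, where it sits between its old partner and its new one. The things to check are the two distances from C1 and the two bond orders that go with them. In the calculation, at 49% of the stretch of the path in which the bonds change the electronic energy at B3LYP-D3(BJ)/def2-SVP in the gas phase is 52.9 kcal/mol above the minimum at the reactant end of the path, with C2-C1 at 2.32 Å (bond order 0.42), C1-N3 at 2.12 Å (0.28).

On the question of sequence, along the path C2-C1 lags behind C1-N3. The halfway marks put figures on this: C1-N3 is half changed at 36% of the stretch of the path in which the bonds change, and C2-C1 is half changed at 54% of that stretch.

Height of the climb. The path's own level yields a barrier of 53.3 kcal/mol in electronic energy above the minimum at the reactant end of the path at B3LYP-D3(BJ)/def2-SVP in the gas phase. Single points on the same geometries yield a barrier of 52.9 kcal/mol in electronic energy above the minimum at the reactant end of the path at ωB97M-V/def2-TZVP//B3LYP-D3(BJ)/def2-SVP in the gas phase.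

Then move on toward the product end. What to look at there is again C1: its distance to C2, what remains of its bond order to N3, and the energy of the molecule at that point. Close to the end of the stretch, at 97% of the stretch of the path in which the bonds change the electronic energy at B3LYP-D3(BJ)/def2-SVP in the gas phase is 4.4 kcal/mol above the minimum at the reactant end of the path, with C2-C1 at 1.77 Å (bond order 0.90), C1-N3 at 2.31 Å (0.03).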